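`CO[C@@H:8]1[CH2:3][C:2](C(F)(F)F)=[N:1]1>>CO/[CH:8]=[N:1]\[C:2](C(F)(F)F)=[CH2:3]`

`CC(=O)c1ccc([C@H:8]2[CH2:3][C:2](C(F)(F)F)=[N:1]2)cc1>>CC(=O)c1ccc(/[CH:8]=[N:1]\[C:2](C(F)(F)F)=[CH2:3])cc1`

Taken from left to right as drawn, the one reaction is a four-electron ring opening of a 1-azetine and so is the other.

The single change between the two structures is the group on C8: a methoxy group in the methoxy member, a 4-acetylphenyl group in the 4-acetylphenyl member. On the left-hand side of each reaction stands a four-membered ring of one nitrogen and three carbons. Going round it, N1 is double-bonded to C2, C2 carries a trifluoromethyl group and is joined to the methylene carbon C3, C3 is joined to C8, and C8, which carries one hydrogen and the changed group, closes the ring back to N1. On the right-hand side of each reaction stands an open chain with its atoms in the order C3, C2, N1, C8, with a methylene end at C3 and the changed group at the other end, on C8. In both reactions C3-C8 breaks, and the ring is gone. C3-C2 rises to a double bond, N1-C8 rises to a double bond, and C2-N1 drops to a single bond. On both sides of the methoxy member the oxygen of the group is bonded directly to C8, an atom whose bonds change. On both sides of the 4-acetylphenyl member a carbon of the benzene ring is bonded directly to that same atom. The acetyl part of this group lies further off, on the ring carbon opposite the one bonded to C8.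

A difference of 1.0 kcal/mol or less is too close to call; above that, the lower reaction energy is the more negative or less positive one; right-hand side less left-hand side, taken between the reactant and the product, each at its lowest located minimum: that is either member's reaction energy; the four reaction energies are electronic energies, computed at B3LYP-D3(BJ)/def2-SVP; the same structures, those optimised in the gas phase, are used in both media.

For the reaction energy in the gas phase the calculation returns -15.2 kcal/mol for the methoxy member and -9.0 kcal/mol for the 4-acetylphenyl member: a difference of 6.2 kcal/mol, and the methoxy member lies lower.

In a conductor-like polarizable continuum model of acetonitrile the methoxy member shows a reaction energy of -14.4 kcal/mol, the 4-acetylphenyl member one of -8.1 kcal/mol; the two differ by 6.3 kcal/mol, with the methoxy member the lower.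

The 4-acetylphenyl member's reaction energy less the methoxy member's equals the energy of an exchange on paper, in which the 4-acetylphenyl member's reaction runs forwards and the methoxy member's backwards.

Between the gas phase and the conductor-like model of acetonitrile the shifts in reaction energy are +0.8 kcal/mol for the methoxy member, +0.9 kcal/mol for the 4-acetylphenyl member; with its sign, the difference is +6.2 kcal/mol before and +6.3 kcal/mol after the change, 0.1 kcal/mol apart.

The count for this class covers 313 pairs built from 264 reactions: 0.4 kcal/mol is the median size of a difference's change, 0.9 kcal/mol that of a reaction energy's shift; in eight pairs out of ten the change is 0.8 kcal/mol or less; of 232 pairs with a lower member in the gas phase, that member is still the lower in the conductor-like model of acetonitrile in 218, the other one in none, and the call is too close in 14; this pair is part of that count.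

In the case of one more pair from this class, the difference in the gas phase is kept as the estimate in the conductor-like model of acetonitrile, with 0.8 kcal/mol either way covering eight cases out of ten; in 218 of the 232 ranked pairs the lower member stays the same; one reaction energy alone shifts by 0.9 kcal/mol in the median, at least double the 0.4 kcal/mol of a difference; the 0.8 kcal/mol reflects how the differences scatter, not how accurate the continuum model is.

Carried over unchanged, this pair's difference would be off by 0.1 kcal/mol, within the 0.8 kcal/mol allowed; in the gas phase as in the conductor-like model of acetonitrile, the lower reaction energy belongs to the methoxy member.

How often such an estimate holds was counted on some computed cases of the class; for further cases it may hold less often.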